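What could a forecaster see here, and what could it not? It had the structures, the bonds that change, the level and the medium; it had no number of the calculation. The reaction as drawn is `C1COC([C:1]([O:9][CH2:3][C:2]#[CH:8])=[CH2:4])O1>>C1COC([C:1](=[O:9])[CH2:4][CH:8]=[C:2]=[CH2:3])O1`. As drawn, from left to right, this step is a propargyl Claisen-type [3,3]-sigmatropic rearrangement to an allene.

What can be read off the drawing alone? In the reactant `[CH:8]#[C:2][CH2:3][O:9][C:1](=[CH2:4])C1OCCO1`, C1 carries a five-membered ring with two oxygen atoms, stands double-bonded to the methylene end C4 and is joined by a single bond to O9. From O9 the chain runs through the methylene carbon C3 to C2, and C2 is triple-bonded to the terminal carbon C8. In the product `[CH2:3]=[C:2]=[CH:8][CH2:4][C:1](=[O:9])C1OCCO1`, C1 is a ketone carbon, C4 is a methylene link between C1 and C8, and C8, C2 and C3 make up the allene. C4-C8 forms and O9-C3 breaks. C1-O9 rises to a double bond and C4-C1 drops to a single bond. C3-C2 rises to a double bond, and C2-C8 drops from a triple to a double bond. The reacting atoms form a ring of six atoms.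

There the drawing stops. Three things remain to be known: the height of the barrier, the lengths of the two reacting bonds at the saddle point, and the place of that saddle point on the path.

From the structures one would expect no strong separation of charge. The forecaster reasoned that the acetal ring on C1 would neither help nor hinder the cyclic array much. It reasoned that the propargylic unit would be a little stiffer than an allylic one. The linear alkyne should have to bend toward the forming bond. So the forecaster expected a barrier somewhat above that of the simplest allylic case. The forecaster pictured a saddle point with the breaking O9-C3 stretched beyond a normal single bond. It expected the forming C4-C8 to be still long at that point, since the carbon atoms should approach only partway. The forecaster judged that the transition state would be central.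

Each of these needs a number. The height comes first, and a height needs a convention. Unless something else is named, an energy here is an electronic energy at ωB97M-V/def2-TZVP on geometries from B3LYP-D3(BJ)/def2-SVP in the gas phase, and a barrier is counted from the minimum at the reactant end of the path. In the calculation, on the geometries optimised at B3LYP-D3(BJ)/def2-SVP, the saddle point's and those of the minima on both sides, the barrier in electronic energy above the minimum at the reactant end of the path in the gas phase comes to 23.2 kcal/mol at B3LYP-D3(BJ)/def2-SVP, 22.9 kcal/mol at B3LYP/6-31G(d), 23.9 kcal/mol at PBE0-D3(BJ)/def2-SVP, 23.1 kcal/mol at PBE0-D3(BJ)/def2-TZVP and 27.6 kcal/mol at ωB97M-V/def2-TZVP. The blind forecast of 29.0 kcal/mol for the barrier in electronic energy above the minimum at the reactant end of the path at ωB97M-V/def2-TZVP//B3LYP-D3(BJ)/def2-SVP in the gas phase came out 1.4 kcal/mol too high, which counts as a hit.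

Does a continuum of solvent move that number? Going from the gas phase to the SMD (solvation model based on density) continuum model of acetonitrile at B3LYP-D3(BJ)/def2-SVP, in electronic energy, moves the barrier, counted from the reactant at its lowest located minimum, by 0.1 kcal/mol, which counts as about the same. Going from the gas phase to the SMD (solvation model based on density) continuum model of toluene at B3LYP-D3(BJ)/def2-SVP, in electronic energy, moves the barrier, counted from the reactant at its lowest located minimum, by 0.4 kcal/mol, which counts as about the same. And what lies at the other end of the path? The step as a whole comes with a reaction energy of -24.4 kcal/mol in electronic energy between the minima at the two ends of the path at ωB97M-V/def2-TZVP//B3LYP-D3(BJ)/def2-SVP in the gas phase.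

How long is the bond that is breaking? The optimised structures give O9-C3 at 1.43 Å at the reactant end of the path and O9-C3 at 1.75 Å at the transition state. The forecast of 1.97 Å for O9-C3 came out 0.22 Å too long.

And the bond that is forming? The computed path has C4-C8 at 1.52 Å at the product end of the path and C4-C8 at 2.14 Å at the transition state. The forecast of 2.25 Å for C4-C8 came out 0.11 Å too long, which counts as a hit.

Lengths alone leave open where on the path this saddle point stands. That takes bond orders, and those need a definition. By bond order is meant the Wiberg bond order in the IAO basis, by charge the IAO charge, at B3LYP-D3(BJ)/def2-SVP. The two reacting bonds stand at a bond order of 0.37 for C4-C8 at the transition state and a bond order of 0.56 for O9-C3. Elsewhere in the ring the saddle point has a bond order of 1.31 for C1-O9 and a bond order of 1.34 for C3-C2. Beside them come a bond order of 1.48 for C4-C1 and a bond order of 2.43 for C2-C8.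

How much of the change does that amount to? C4-C8 has made 37% of its change in bond order, and O9-C3 has made 40% of its change in bond order. On average the two forming and breaking bonds stand at 39% of their change in bond order. How do the two bonds compare? At the transition state, O9-C3 and C4-C8 are about equally far along, with a synchronicity of 0.97 at the transition state. And the path itself? The path runs in one stage. Where does that put the saddle point? The blind forecast that the transition state would be central does not hold: this is an early transition state.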